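`[Pd+:4]<-1<-2(<-[P:3](C)(C)c3ccccc3[P:2]2(C)C)(<-[CH:1](C(=O)OC)=[CH2:5]1)[c:6]1cc(Cl)c2oc(NN)nc2c1`

Next to Pd4 sit the phosphorus atoms P2 and P3, the alkene carbons C1 and C5, and the aryl carbon C6. The whole step is drawn here: `[Pd+:4]<-1<-2(<-[P:3](C)(C)c3ccccc3[P:2]2(C)C)(<-[CH:1](C(=O)OC)=[CH2:5]1)[c:6]1cc(Cl)c2oc(NN)nc2c1>>[Pd+:4]<-1<-2<-3(<-[P:2](c4c(cccc4)[P:3]1(C)C)(C)C)[C@H:1](C(=O)OC)[CH2:5][c:6]21cc2c(oc(n2)NN)c([cH]31)Cl`. The step is the shift of an aryl carbon from cationic palladium to a bound alkene. The ligands on Pd4 at the start include bis(dimethylphosphino)benzene. Its benzene ring links P2 and P3, and these atoms complete a chelate ring with Pd4. C1 carries a methyl ester, and C5 is the terminal methylene carbon of the alkene, which makes this ligand a methyl acrylate unit. C6 belongs to a benzene ring fused to an oxazole. That ring system also carries a chlorine atom on the benzene ring and a hydrazinyl group on the oxazole carbon between oxygen and nitrogen. Energies and geometries are those of a neural network potential, OrbMol v2. As drawn, C6-C5 forms, Pd4-C5 breaks and Pd4-C6 loosens. In the final drawing C1 is an alkyl carbon on Pd4 that bears the ester, and C5 stands between C1 and the aryl ring.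

The drawing leaves several matters open. Which groups stand across the metal from each other? At the start C6 stands across Pd4 from P3, at the end C1 from P2; forms with the ligands rearranged were left out. How does the alkene lie at the outset? At the start the alkene already lies in the plane of the other ligands, and the cost of turning it from an upright form is not counted. What holds the aryl ring once the step is over? At the end the ring that moved is held side-on by Pd4, through C6 and a neighbouring carbon, drawn as two arrows.

The shape can now be followed along the path, beginning with the carbon framework. C6-C5 reads 2.07 Å at the top of the barrier, against 2.65 Å in the starting form and 1.52 Å in the final form. C1-C5 moves from 1.36 Å in the starting form to 1.42 Å at the top of the barrier and to 1.53 Å in the final form. Around the metal, the carbon contacts come next. In the starting form Pd4-C6 is 2.07 Å, at the top of the barrier 2.14 Å. Pd4-C5 reads 2.32 Å at the top of the barrier, against 2.35 Å in the starting form and 2.76 Å in the final form. Pd4-C1 passes from 2.14 Å at the top of the barrier to 2.09 Å in the final form. The phosphorus atoms complete the account of the shape. Pd4-P3 runs from 2.36 Å through 2.29 Å at the top of the barrier to 2.24 Å. Pd4-P2 comes to 2.29 Å at the top of the barrier, against 2.26 Å in the starting form and 2.35 Å in the final form.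

The energies come last. OrbMol v2 approximates ωB97M-V/def2-TZVPD; a small network taught at this level on like steps corrected the electronic energies. What is the overall charge of the complex, and is a counterion present? The system is a cation with one charge, taken without a counterion. The measure is gas-phase electronic energy, from the first minimum. The step requires a climb of 7.0 kcal/mol to the saddle point. The path began from a single initial conformer. The step ends 22.7 kcal/mol below its start.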